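`CC1[CH:4]2[N:7]=[C:2](N)[CH:5]12`

Let us start with the bonds. C4-C5 breaks; that is the one bond that is lost outright. Around it, C4-N7 rises to a double bond, C2-N7 drops to a single bond, and C2-C5 rises to a double bond. We write the reactant as `CC1[CH:4]2[N:7]=[C:2](N)[CH:5]12` and the product as `CC1[CH:4]=[N:7][C:2](N)=[CH:5]1`. In the reactant, C4 and C5 are shared by two small rings: a three-membered ring closed by the carbon that carries the methyl group, and a four-membered ring that runs through N7 and C2, where C2 bears the amino group. Take away the shared bond and the two rings merge into a single five-membered ring, so the product has two double bonds in that ring, with N7 between C4 and C2. At the saddle point the reacting atoms C4 and C5 form a ring of three atoms with the methyl-bearing carbon, which is itself a spectator.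

Now we need energies, and a convention for them. Let us agree: what follows is electronic energy at B3LYP-D3(BJ)/def2-SVP in the gas phase wherever nothing else is named, with each barrier counted from the minimum at the reactant end of the path. The saddle point and the minima on both sides of it were optimised at that level, and the other levels are single points on those same structures.

What do we want to know? How does the barrier move when we switch off the dispersion term and keep everything else? How does it move when we go over to M06-2X/def2-TZVP? And how high is the barrier itself in each case?

The shifts come before the barriers. For the dispersion term, the calculation gives a plain answer: at B3LYP-D3(BJ)/def2-SVP, in electronic energy, the D3(BJ) dispersion term moves the barrier, counted from the minimum at the reactant end of the path, by 0.0 kcal/mol, which counts as about the same. For the other change of level, the calculation tells us that going from B3LYP-D3(BJ)/def2-SVP to M06-2X/def2-TZVP//B3LYP-D3(BJ)/def2-SVP, in electronic energy in the gas phase, raises the barrier, counted from the minimum at the reactant end of the path, by 3.4 kcal/mol.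

With the shifts on the board, we write the three barriers of this ring opening beside them, in the same order of levels, and the calculation says that, keeping the structures of the saddle point and of the minima on both sides as B3LYP-D3(BJ)/def2-SVP gave them, the barrier in electronic energy above the minimum at the reactant end of the path in the gas phase is 24.4 kcal/mol at B3LYP-D3(BJ)/def2-SVP, 24.4 kcal/mol at B3LYP/def2-SVP and 27.8 kcal/mol at M06-2X/def2-TZVP.

The reaction energies get their own corner of the board. For the geometry's own level the calculation gives a reaction energy in electronic energy between the minima at the two ends of the path at B3LYP-D3(BJ)/def2-SVP in the gas phase that comes to -38.5 kcal/mol. Next we write a reaction energy in electronic energy between the minima at the two ends of the path at B3LYP/def2-SVP//B3LYP-D3(BJ)/def2-SVP in the gas phase that comes to -37.8 kcal/mol. The third entry is a reaction energy in electronic energy between the minima at the two ends of the path at M06-2X/def2-TZVP//B3LYP-D3(BJ)/def2-SVP in the gas phase that comes to -34.0 kcal/mol.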